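Which ring of atoms carries the bond changes in `COC[CH2:9][CH2:3][O:7][C:6](C)=[O:4]>>COC[CH:9]=[CH2:3].C[C:6](=[O:7])[OH:4]`? The reacting atoms at the saddle point form a ring of six: H9, C9, C3, O7, C6 and O4. Read around it, the ring runs from the hydrogen H9 to C9, on to C3, through the ester oxygen O7 to C6, then to the carbonyl oxygen O4 and back to H9.

As drawn, from left to right, this step is an ester pyrolysis (syn elimination of an acid from a carboxylic or carbonic ester).

What stands on each side of the arrow? On the left is one open chain, `COCCCOC(C)=O`, with a methyl ether at one end of a three-carbon stretch and an acetate ester at the other. On the right are two molecules: `C=CCOC`, an alkene that still holds the methyl ether, and `CC(=O)O`, acetic acid.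

Which bonds form and which break? One new bond forms, H9-O4, between the hydrogen and the carbonyl oxygen of the ester. Two bonds break. H9-C9 gives up the hydrogen, and C3-O7 severs the chain from the acetate unit, so one molecule becomes two.

What becomes of the bonds that remain? C9-C3 rises to a double bond, and this is the alkene of the product. O7-C6 rises to a double bond as well, while C6-O4 drops to a single bond.

What then happens to the two oxygens? In the reactant O7 is the ester oxygen, bonded to both C3 and C6, and O4 is the carbonyl oxygen. In the acid O7 is the carbonyl oxygen, and O4 carries the former H9 as the hydroxyl group. The two oxygens thus exchange their roles within the acetate unit.

What do the reacting atoms bear? C3 is a methylene carbon: beyond its two hydrogens it is bonded to C9 and O7, and in the alkene it is the methylene end of the double bond. C9 is also a methylene carbon in the reactant, with H9, a second hydrogen, C3 and a methoxymethyl group, so the ether oxygen stands one carbon away from C9. C6 bears a methyl group. The one double bond in the reactant as drawn is C6-O4.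

Counted from the minimum at the reactant end of the path, the energies are electronic, at B3LYP-D3(BJ)/def2-SVP in the gas phase; how far a bond has come is measured by the share made of its change in Wiberg bond order from end to end of the path. 49.4 kcal/mol is the barrier, +15.0 kcal/mol the reaction energy. The saddle point has H9-O4 at 1.29 Å (bond order 0.38), H9-C9 at 1.34 Å (bond order 0.44) and C3-O7 at 1.97 Å (bond order 0.39). On the mean the three forming and breaking bonds have come 53% of their way at the saddle point; the 208 steps of its class computed alike show a median of 53%, eight of ten between 50% and 55%: this step lies inside that span. Halved at the median of their reaction energies, +8.8 kcal/mol, these steps show a median of 52% at the saddle points of the less uphill half and of 53% in the other half: within a point of each other: in this class the two halves do not part; this step is of the more uphill half. Three classes, computed alike and ordered by their median reaction energies, each with that median and, behind it, the median of how far the bonds have come at its saddle points: 58 steps of the kind a 1,3-dipolar cycloaddition of an azomethine imine to an alkyne: -58.4 kcal/mol, 24%; 38 steps of the kind a concerted [3,3] rearrangement of an O-allylic thiono compound to the S-allylic thiolo compound: -10.3 kcal/mol, 43%; this step's own class, 208 steps: +8.8 kcal/mol, 53%. On a next step of this step's class allow for 3 points to either side of the class's median: eight of ten or more of its steps lie within that.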